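How far have the two new bonds come when this step reaches its saddle point, and what does reaching it cost? The step as drawn is `C1C[C:1](=[CH2:5])[C:7]1=[CH2:6].C[CH:3]=[S:4]>>C[C@H:3]1[CH2:6][C:7]2=[C:1](CC2)[CH2:5][S:4]1`. As drawn, from left to right, this step is a hetero-Diels-Alder reaction of a diene with a thiocarbonyl compound. Partner A is `[CH2:6]=[C:7]1CC[C:1]1=[CH2:5]`, which bears C1, C5, C6 and C7, and partner B is `C[CH:3]=[S:4]`, which bears C3 and S4.

Partner A is built on a four-membered ring. C1 and C7 are neighbours in that ring, and each carries a methylene end outside it: C5 on C1, C6 on C7. In partner B, C3 bears a methyl group and a double bond to S4. Two bonds form, C6-C3 and C5-S4. The product has a six-membered ring that contains sulfur. C7-C1 rises to a double bond. C6-C7 drops to a single bond, C1-C5 drops to a single bond and C3-S4 drops to a single bond.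

What does the saddle point look like? The transition state is endo, with the reacting atoms in a ring of six, and it has a single imaginary frequency of 380i cm-1. Its structure has C6-C3 at 2.21 Å and C5-S4 at 2.60 Å at the transition state. How far has each new bond come? Here the charges are IAO charges and the bond orders are of Wiberg's kind, in the IAO basis. The bond order of C5-S4 at the transition state, 0.29, is smaller than that of C6-C3, 0.38. The two forming bonds have made 33% of their change in bond order on average at the transition state, and the calculation finds a synchronicity of 0.87 at the transition state. The saddle point is early. What of the bonds that change their order? The same structure has a C3-S4 bond order of 1.51 at the transition state, a C6-C7 bond order of 1.50 and a C1-C5 bond order of 1.58. Alongside stands a C7-C1 bond order of 1.27. How many stages does the path take? Along the path the bonds change in one stage.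

Which partner gives electrons to the other? Unless something else is named, an energy here is a free energy (harmonic, 1 atm) at B3LYP-D3(BJ)/def2-SVP in the gas phase and a barrier is counted from the separated molecules. Of the two orbital pairings, the gap from the HOMO of partner A to the LUMO of partner B, 4.1 eV, is smaller than the gap from the HOMO of partner B to the LUMO of partner A, 4.9 eV. On partner B, the charges run from S4 with a charge of -0.04 e at the reactant end of the path to S4 with a charge of -0.12 e at the transition state. On partner A, they run from C6 with a charge of -0.31 e at the reactant end of the path to C6 with a charge of -0.27 e at the transition state.

What does it take to bend each partner into shape? The electronic distortion energy of partner A at B3LYP-D3(BJ)/def2-SVP in the gas phase, 12.0 kcal/mol, is larger than that of partner B, 8.0 kcal/mol. The 12.0 kcal/mol of electronic energy to distort partner A, the 8.0 kcal/mol of electronic energy to distort partner B and the electronic interaction energy of -16.8 kcal/mol between them add up to the barrier of 3.2 kcal/mol in electronic energy above the separated molecules at B3LYP-D3(BJ)/def2-SVP in the gas phase. How high is the barrier? The calculation places the saddle point at a 17.8 kcal/mol barrier in free energy (harmonic, 1 atm) above the separated molecules at B3LYP-D3(BJ)/def2-SVP in the gas phase. Where does the step end? It closes with a reaction energy that comes to -22.4 kcal/mol in free energy (harmonic, 1 atm) between the separate, relaxed molecules of the two sides at B3LYP-D3(BJ)/def2-SVP in the gas phase.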